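In `CC(=O)OCC[CH2:9][C:7](=O)[CH:1]=[N+:4]=[N-:6]>>CC(=O)OCC[CH2:9][CH:1]=[C:7]=O.[N:4]#[N:6]`, a diazo group sits on C1, and C1 is bonded directly to the ketone carbon C7. The step drawn here, read from left to right, is a Wolff rearrangement. The reactant `CC(=O)OCC[CH2:9][C:7](=O)[CH:1]=[N+:4]=[N-:6]` is a diazo ketone with an acetate ester at the other end of its chain, and neither the reactant nor the products hold a ring. C1 bears one hydrogen, the ketone carbon C7 and the nitrogen N4. As drawn, C1-N4 and N4-N6 are both double bonds; N4 carries the formal positive charge, and N6, the terminal nitrogen, carries the formal negative charge. C7 bears the ketone oxygen, C1 and the methylene carbon C9. C9 belongs to a chain of three methylene groups that ends at the oxygen of the acetate ester. One molecule stands on the left of the arrow and two on the right. Two bonds break, C9-C7 and C1-N4, and one new bond forms, C9-C1. C9 thus passes from the ketone carbon to the former diazo carbon and takes its chain with it. The C7-C1 bond, drawn single in the reactant, rises to a double bond. N4-N6 is a triple bond in `N#N`, the dinitrogen released in the same step. The organic product `CC(=O)OCC[CH2:9][CH:1]=[C:7]=O` is a ketene: C7 now bears C1 and the oxygen, and C1 bears one hydrogen, C9 and the new double bond to C7. Both products are drawn with no formal charges. The acetate ester appears in the same form on both sides of the arrow. Both barriers are electronic energies in the gas phase, counted from the reactant at its lowest located minimum, on geometries from B3LYP-D3(BJ)/def2-SVP. Between M06-2X/def2-TZVP and ωB97M-V/def2-TZVP this step's barrier moves by -4.1 kcal/mol: from 36.8 kcal/mol to 32.7 kcal/mol. For that change the class's median is -4.0 kcal/mol over 101 steps computed alike; eight of ten lie between -4.3 kcal/mol and -3.7 kcal/mol; this step lies inside that span. Add the class's median to a barrier at M06-2X/def2-TZVP: in eight of ten or more of these steps the sum lay within 0.3 kcal/mol of the barrier at ωB97M-V/def2-TZVP; on a next step of the class allow for as much. For this step the sum is 32.8 kcal/mol and the barrier at ωB97M-V/def2-TZVP 32.7 kcal/mol: 0.1 kcal/mol apart, within the allowance; without the median added the miss is 4.1 kcal/mol; this step is itself among the 101 steps counted.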